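Start at the reactant end of the path, with the two partners as drawn, and take nothing on trust. One partner is `[N-:4]=[N+:1]=[O:6]`, the other is `C[C:9]#[C:8]c1cccc(F)c1`, and the whole change reads `[N-:4]=[N+:1]=[O:6].C[C:9]#[C:8]c1cccc(F)c1>>C[c:9]1[n:4][n:1][o:6][c:8]1-c1cccc(F)c1`. As drawn, from left to right, this step is a 1,3-dipolar cycloaddition of nitrous oxide to an alkyne.

Nitrous oxide is a chain of three atoms: N4 at one terminus with a negative formal charge, N1 in the centre with a positive formal charge, O6 at the other terminus. The alkyne holds a triple bond between C8 and C9. C9 carries a methyl group, and C8 carries a benzene ring with one fluorine on it. The two carbons of the alkyne bear different groups, so the two ways of joining the partners are distinct, and the one drawn puts O6 on C8. Two bonds form, O6-C8 and N4-C9. The drawn product holds a ring of five atoms: C9, N4, N1, O6 and C8. The methyl group and the fluorinated ring stay on their carbons.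

The drawing ends there, and each claim on energies or bonds from here on has to come from the calculation. Unless something else is named, barriers are counted from the complex of the two partners and given in electronic energy, in the gas phase, at B3LYP-D3(BJ)/def2-SVP. For the bonds, by bond order is meant the Wiberg bond order in the IAO basis.

The atoms to watch are O6 and C8 on one side of the new ring, N4 and C9 on the other. At a point on the climb, how long are O6-C8 and N4-C9, and what bond orders do they carry? The point at 24% of the stretch of the path in which the bonds change has an electronic energy at B3LYP-D3(BJ)/def2-SVP in the gas phase of 28.3 kcal/mol above the complex of the two partners, with 2.26 Å for O6-C8 (bond order 0.19), 2.10 Å for N4-C9 (0.29).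

The energy profile has a summit, the transition state. How high does it stand? The calculation finds a 28.9 kcal/mol barrier above the complex of the two partners, in electronic energy at B3LYP-D3(BJ)/def2-SVP in the gas phase, and beside it stands a 33.0 kcal/mol barrier above the complex of the two partners, in electronic energy at ωB97M-V/def2-TZVP//B3LYP-D3(BJ)/def2-SVP in the gas phase.

Where on the path does that transition state lie? The transition state lies at 31% of the stretch of the path in which the bonds change. How far have the bond changes come there? Judged by how far the bond changes have come at the transition state, 26% on average (under 40% early, over 60% late), the transition state is early; the per cent of the stretch says where it lies on the way, which is another measure. Along the path the bonds change in one stage.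

Back to O6-C8 and N4-C9, the two bonds under test. What are their lengths and bond orders at the close of the stretch? The point at 99% of the stretch of the path in which the bonds change has an electronic energy at B3LYP-D3(BJ)/def2-SVP in the gas phase of 27.4 kcal/mol below the complex of the two partners, with 1.42 Å for O6-C8 (bond order 1.06), 1.40 Å for N4-C9 (1.21). The path goes on beyond the point at 99% of that stretch: the energy there is still 12.1 kcal/mol above the minimum at the product end of the path. The calculation gives a -39.5 kcal/mol reaction energy between the minima at the two ends of the path, in electronic energy at B3LYP-D3(BJ)/def2-SVP in the gas phase.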